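A: Look at what sits on the reacting atoms in `COc1cccc(/[CH:5]=[CH:6]/[CH2:7][O:8][C:2](C(Cl)(Cl)Cl)=[NH:1])c1>>COc1cccc([C@@H:5]([CH:6]=[CH2:7])[NH:1][C:2](C(Cl)(Cl)Cl)=[O:8])c1`. C5 carries the aryl ring with its methoxy group, C6 is the other alkene carbon, C7 is a methylene end bonded to O8, and C2 bears the trichloromethyl group, O8 and, through a double bond, N1.

B: Which bonds must change to reach the right-hand side?

A: N1-C5 forms and O8-C7 breaks. C6-C5 drops to a single bond, C7-C6 rises to a double bond, N1-C2 drops to a single bond and C2-O8 rises to a double bond. As drawn, from left to right, this step is a [3,3]-sigmatropic rearrangement of an allylic imidate to an amide (the Overman type).

B: What should one expect from these structures?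

A: The forecaster reasoned that this thermal pericyclic process would have a single transition state and no intermediate, so it expected one stage along the path. The forecaster expected O8-C7 to run ahead of N1-C5 because the carbon-oxygen bond should be weaker than the forming carbon-nitrogen bond and the aryl ring should stabilize the charge developing at the allylic terminus.

B: Give me the position and the barrier too.

A: The forecaster judged that the transition state of this exothermic chair rearrangement would be central. It reasoned that the trichloromethyl group would make the nitrogen less basic and, mistakenly, that the group would raise the barrier compared with an unsubstituted imidate (trichloromethyl is in fact known to ease this rearrangement). It guessed a height for the barrier from these structures alone.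

B: Then follow the path from the reactant end. What are the terms?

A: What follows is electronic energy at B3LYP-D3(BJ)/def2-SVP in the gas phase wherever nothing else is named, with each barrier counted from the minimum at the reactant end of the path. This step's numbers are for its chair transition state. By bond order is meant the Wiberg bond order in the IAO basis, by charge the IAO charge.

B: Where does the transition state lie?

A: The transition state lies at 43% of the stretch of the path in which the bonds change. Watch N1-C5 and O8-C7 there: at 43% of the stretch of the path in which the bonds change the electronic energy at B3LYP-D3(BJ)/def2-SVP in the gas phase is 28.5 kcal/mol above the minimum at the reactant end of the path, with N1-C5 at 2.27 Å (bond order 0.26), O8-C7 at 2.06 Å (0.31). The blind forecast that the transition state would be central holds: judged by how far the bond changes have come at the transition state, 46% on average (under 40% early, over 60% late), the transition state is central; the per cent of the stretch says where it lies on the way, which is another measure.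

B: Do the two bonds change together or one after the other?

A: The blind forecast that O8-C7 would change before N1-C5 along the path holds: along the path N1-C5 lags behind O8-C7. O8-C7 is half changed at 32% of the stretch of the path in which the bonds change, and N1-C5 is half changed at 62% of that stretch.

B: And the path as a whole?

A: The blind forecast that the path would run in one stage holds: along the path the bonds change in one stage.

B: How high is the barrier?

A: The climb comes out as a 34.7 kcal/mol barrier in electronic energy above the minimum at the reactant end of the path at ωB97M-V/def2-TZVP//B3LYP-D3(BJ)/def2-SVP in the gas phase. Beside it stands a 28.5 kcal/mol barrier in electronic energy above the minimum at the reactant end of the path at B3LYP-D3(BJ)/def2-SVP in the gas phase. The blind forecast of 28.0 kcal/mol for the barrier in electronic energy above the minimum at the reactant end of the path at B3LYP-D3(BJ)/def2-SVP in the gas phase lies 0.5 kcal/mol under the calculated value and counts as a hit.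

B: How do N1-C5 and O8-C7 stand further along the stretch?

A: At 97% of the stretch of the path in which the bonds change the electronic energy at B3LYP-D3(BJ)/def2-SVP in the gas phase is 7.5 kcal/mol above the minimum at the reactant end of the path, with N1-C5 at 1.59 Å (bond order 0.86), O8-C7 at 2.51 Å (0.03). At 97% of that stretch the path is not yet at its end: the energy there lies 21.2 kcal/mol above the minimum at the product end of the path. The calculation gives a -13.7 kcal/mol reaction energy in electronic energy between the minima at the two ends of the path at B3LYP-D3(BJ)/def2-SVP in the gas phase.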